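The step runs as follows: `[Ni:2]([CH2:1][CH2:4]c1ccccc1NC1C[C@H]([C@H](C(=O)OC)C(C=1)=O)C)([Br:5])<-[P:3](C)(C)c1ccccc1>>[NiH:2]<-1([Br:5])(<-[P:3](C)(C)c2ccccc2)<-[CH2:1]=[CH:4]1c1ccccc1NC1C[C@@H](C)[C@@H](C(=O)C=1)C(OC)=O`. As drawn, Ni2-H4 forms while C4-H4 breaks; C4 joins Ni2 as part of the bound alkene. What happens here is the loss of a beta hydrogen from a nickel alkyl to the metal. The alkyl chain on Ni2 runs from C1, a methylene carbon, to C4, which carries H4 and a benzene ring. An amino nitrogen on that benzene ring links it to a six-membered ring bearing a ketone, a methyl ester and a methyl group. At the start Ni2 bears dimethylphenylphosphine and bromide. It is not drawn, but at the start H4 and C4 are already held by Ni2, an agostic contact. Both geometries and energies were obtained with OrbMol v2, which is a neural network potential. The complex was taken as a singlet throughout.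

The forecaster was given the structures, the type of step, the method and a remark on the start, and no number. The forecaster judged the start already primed, with the carbon–hydrogen bond stretched and the metal beside it, and concluded that a short slide of H4 from C4 onto a compact, electron-poor nickel centre demanded little reorganisation and a low barrier. H4 was thought able to settle across from Br5, a weak partner, while P3 stayed across from C1 and felt its burden ease as that carbon became an alkene end, leaving no need for the ligands to rearrange. C4 was recognised as benzylic, and the aryl ring was taken to stabilise the developing alkene, which lowered both barrier and reaction energy somewhat. The amino group on the ring was credited with a little extra help, and its enaminone tail was placed too far from the metal to matter much. Against this stood the trade of the agostic contact and the Ni2-C1 bond for a Ni2-H4 bond and a side-on alkene held only modestly, and an aryl-bearing alkene was thought to hold less tightly still, which made the step look mildly uphill. The forecaster reasoned that an uphill step pointed to a late saddle point, with Ni2-H4 almost formed and slightly above its final length.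

The bond that forms comes first. Ni2-H4 is 1.68 Å before the step, 1.44 Å in the transition state and 1.44 Å after the step. On Ni2-H4 at the transition state the forecaster gave 1.50 Å, which is 0.06 Å too long. The atoms around the moving hydrogen follow. C4-H4 is 1.19 Å before the step, and before the step Ni2-C4 comes to 2.15 Å. The saddle-point length of C4-H4 is left out, as the method fixes it less well. Ni2-C1 is 1.87 Å before the step and 2.00 Å in the transition state. C1-C4 runs from 1.49 Å through 1.39 Å at the transition state to 1.35 Å. At the transition state Ni2-P3 measures 2.19 Å; it is 2.26 Å before the step and 2.14 Å after the step. Ni2-Br5 runs from 2.29 Å before the step to 2.36 Å in the transition state and to 2.37 Å after the step. At the start C1 stands across Ni2 from P3, at the end the former H4 from Br5; rearranged forms were not examined.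

OrbMol v2 was fitted to ωB97M-V/def2-TZVPD, and a small network trained at this level on like steps corrected its electronic energies. Electronic energies include no zero-point energy, and a hydrogen moves in this step. Counting starts at the starting form, in gas-phase electronic energy, save where noted. The step requires a climb of 5.1 kcal/mol in electronic energy to the saddle point. One initial conformer underlies the barrier. For the barrier in electronic energy the guess came to 7.0 kcal/mol, 1.9 kcal/mol too high. Counted from the start, the final form is 2.0 kcal/mol higher in electronic energy. The guess of 3.5 kcal/mol for the end minus the start in electronic energy came out 1.5 kcal/mol too high. Thermal terms stem from the potential without the correction. The step carries a barrier of 4.5 kcal/mol in free energy (298 K, one atmosphere, low modes after Grimme). The free energy of the step at 298 K comes to 1.1 kcal/mol.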